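The groups on the reacting atoms can be read straight off the drawn reaction: `CC(=O)[C:1]#[N+:7][N-:4]C.N#C[C:6](C#N)=[CH2:3]>>CC(=O)[C:1]1=[N:7][N:4](C)[CH2:3][C:6]1(C#N)C#N`.

The step drawn here, read from left to right, is a 1,3-dipolar cycloaddition of a nitrile imine to an alkene.

The nitrile imine is `C[N-:4][N+:7]#[C:1]C(C)=O`, and its reacting chain runs through three atoms: C1, N7 and N4. C1 carries the acetyl group and bears no hydrogen. It is joined to N7 by a triple bond as drawn. N7 has the formal positive charge and no substituent of its own, standing between C1 and N4. N4 has the formal negative charge and carries a methyl group. The acetyl group therefore sits at one end of the chain and the methyl group at the other.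

The alkene is `[CH2:3]=[C:6](C#N)C#N`, with its double bond between C6 and C3. C6 carries two cyano groups. C3 is a methylene end with two hydrogens and no other substituent, and all the alkene's groups stand on the one carbon.

Two bonds form in this step. C1-C6 is a new bond between the acetyl-bearing carbon and the carbon with the two cyano groups. N4-C3 is a new bond between the methylated nitrogen and the methylene end. C1-N7 drops to a double bond, and C6-C3 drops to a single bond. The carbon-oxygen double bond of the acetyl group and the cyano groups are drawn the same on both sides.

The product, `CC(=O)[C:1]1=[N:7][N:4](C)[CH2:3][C:6]1(C#N)C#N`, has a new five-membered ring and no formal charges. C6 now bears four carbon neighbours, and N4 bears its methyl group, N7 and C3.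

Electronic energies in the gas phase, barriers from the complex of the two partners; both levels on geometries from B3LYP-D3(BJ)/def2-SVP. The barriers here count from the complex to which the two molecules first bind: at B3LYP-D3(BJ)/def2-SVP it lies 8.9 kcal/mol below them, and from them the barrier would read -4.7 kcal/mol, a negative number. One caution: in a basis of this size each partner borrows the other's basis functions once the two are close, which lowers the complex and the transition state by a few kcal/mol against the separated molecules (basis-set superposition). This step's barrier reads 4.2 kcal/mol at B3LYP-D3(BJ)/def2-SVP and 5.9 kcal/mol at ωB97M-V/def2-TZVP, a move by +1.7 kcal/mol. Its class, 285 steps computed alike, has a median of +1.8 kcal/mol for that change, with eight of ten from +0.5 kcal/mol to +3.1 kcal/mol: this step lies inside that span. The barrier at B3LYP-D3(BJ)/def2-SVP with the class's median added came within 1.3 kcal/mol of the barrier at ωB97M-V/def2-TZVP in eight of ten or more of these steps: allow for as much on a next step of the class. This step's own sum, 6.0 kcal/mol, misses its barrier at ωB97M-V/def2-TZVP by 0.1 kcal/mol: within the allowance; taken as it is, the barrier at B3LYP-D3(BJ)/def2-SVP misses that at ωB97M-V/def2-TZVP by 1.7 kcal/mol; this step is one of the 285 steps counted.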